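`C[S@:1](=[O:6])[CH2:3]/[CH:2]=[CH:8]/c1ccc(Cl)cc1`

The sulfur S1 of the reactant carries a methyl group and the oxygen O6, and the allyl chain on S1 ends at C8, which bears a para-chlorophenyl group and one hydrogen: `C[S@:1](=[O:6])[CH2:3]/[CH:2]=[CH:8]/c1ccc(Cl)cc1>>C[S:1][O:6][C@@H:8](c1ccc(Cl)cc1)[CH:2]=[CH2:3]`. The step drawn here, read from left to right, is a [2,3]-sigmatropic rearrangement of an allylic sulfoxide or selenoxide (the Mislow-Evans type). On the left stands an open-chain sulfoxide. S1 is a stereocentre as drawn, bonded to the methyl carbon, to the methylene carbon C3, and to O6 by a double bond. C3 is joined to C2, and C2 is joined to C8 by a double bond drawn trans. On the right stands a sulfenate ester, in which O6 links S1 to C8. The stereocentre of this molecule is C8, which carries O6, the aryl ring, one hydrogen and C2, while C2 and C3 make up a terminal vinyl group. The new bond is C8-O6, between the oxygen and the aryl-bearing carbon, and C3-S1 is lost. S1-O6 drops to a single bond, C8-C2 drops to a single bond, and C2-C3 rises to a double bond. At the transition state the five atoms S1, O6, C8, C2 and C3 make up a ring. The geometries come from B3LYP-D3(BJ)/def2-SVP and stay the same at both levels; reaction energies are differences between the reactant and the product, each at its lowest located minimum; the comparison is of electronic energies in the gas phase. For this step the calculation gives a reaction energy of -5.7 kcal/mol at B3LYP-D3(BJ)/def2-SVP and of 6.3 kcal/mol at B3LYP-D3(BJ)/def2-TZVP; the shift is +12.0 kcal/mol; so the reaction energy changes sign with the level. Within the class, over 139 counted steps, the median shift is +11.6 kcal/mol, with eight of ten between +6.5 kcal/mol and +13.0 kcal/mol; among those counted, this step lies inside that span. With a further step of this class in hand, the reaction energy at B3LYP-D3(BJ)/def2-TZVP is estimated as the one at B3LYP-D3(BJ)/def2-SVP plus 11.6 kcal/mol, give or take 5.1 kcal/mol, that span's farthest reach from its median; the margin tells how well the one level can stand in for the other in this class, not how accurate either is. For this step the rule yields -5.7 kcal/mol plus 11.6 kcal/mol, that is 5.9 kcal/mol; the value computed at B3LYP-D3(BJ)/def2-TZVP is 6.3 kcal/mol, a gap of 0.4 kcal/mol, inside the margin.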